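Methyl groups, a cyclopropyl group and a bromine atom sit on the reacting atoms of `C/[N:1]=[N+:7](\C)[N-:5]C1CC1.C[C:8]#[C:3]Br>>C[N:1]1[N:7](C)[N:5](C2CC2)[C:3](Br)=[C:8]1C`. The step drawn here, read from left to right, is a 1,3-dipolar cycloaddition of an azimine to an alkyne.

What is the azimine `C/[N:1]=[N+:7](\C)[N-:5]C1CC1`? It is a chain of three nitrogen atoms. N1 carries a methyl group and is drawn with a double bond to N7. N7 carries the positive formal charge and another methyl group. N5, joined to N7 by a single bond, carries the negative formal charge and a cyclopropyl group.

What is the alkyne `C[C:8]#[C:3]Br`? A triple bond joins C8 and C3. C8 carries a methyl group, and C3 carries the bromine atom.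

Which bonds change as drawn? N1-C8 forms, and N5-C3 forms. N1-N7 drops to a single bond, and C8-C3 drops to a double bond.

What is the product `C[C:8]1=[C:3](Br)[N:5](C2CC2)[N:7](C)[N:1]1C`? It is a neutral five-membered ring of N1, N7, N5, C3 and C8, with no formal charge left on N7 or N5.

Barriers are told in electronic energy, at B3LYP-D3(BJ)/def2-SVP; each barrier stands above the separated molecules; nothing was optimised in a solvent model: the gas-phase geometries are kept, and the energy in such a model is computed on them as they are.

In the gas phase this step's barrier is 11.7 kcal/mol; in a conductor-like polarizable continuum model of acetonitrile it is 14.6 kcal/mol; the shift with the change of medium is +2.9 kcal/mol.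

Among the steps counted for the class, 406 in all, the median shift of the barrier is +3.6 kcal/mol; eight of ten lie between +1.4 kcal/mol and +5.9 kcal/mol; this step belongs to those counted and lies within that span.

Turning to a further step of this class, the barrier in the conductor-like model of acetonitrile is estimated as the one in the gas phase plus 3.6 kcal/mol, plus or minus 2.3 kcal/mol (so far does the span reach from its median); the margin is on the shift alone, not on how true the continuum model is; with 2.3 kcal/mol of margin on 3.6 kcal/mol, eight cases of ten share the sign of the shift, while its size runs from +1.4 kcal/mol to +5.9 kcal/mol.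

Carried out on this step, the rule gives 11.7 kcal/mol plus 3.6 kcal/mol, that is 15.3 kcal/mol; in the conductor-like model of acetonitrile the calculation finds 14.6 kcal/mol; the two lie 0.7 kcal/mol apart, inside the margin; without the 3.6 kcal/mol of the rule the gap is 2.9 kcal/mol.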